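`C[N+:1](=[CH2:5])[N-:4]C(=O)C(F)(F)F.CS(=O)(=O)[C:6](C)=[CH2:9]>>CS(=O)(=O)[C@:6]1(C)[N:4](C(=O)C(F)(F)F)[N:1](C)[CH2:5][CH2:9]1`

`C[N+:1](=[CH2:5])[N-:4]C(=O)C(F)(F)F.CC(=O)[C:6](C)=[CH2:9]>>CC(=O)[C@@:6]1(C)[N:4](C(=O)C(F)(F)F)[N:1](C)[CH2:5][CH2:9]1`

Taken from left to right as drawn, each of the two reactions is a 1,3-dipolar cycloaddition of an azomethine imine to an alkene.

Both the methylsulfonyl member and the acetyl member start from the same azomethine imine. In it, N1 carries a methyl group and the formal positive charge and is double-bonded to the methylene carbon C5. N4, single-bonded to N1, carries the formal negative charge and a trifluoroacetyl group. Its partner on the left-hand side is in each case an alkene with a methylene end, C9, double-bonded to C6, and C6 carries a methyl group.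

On the right-hand side, each member has one neutral product built on a five-membered ring of N1, N4, C6, C9 and C5. This side has two bonds that the left-hand side lacks: C5-C9 is a new bond, and N4-C6 is a new bond. Both formal charges are gone. C5-N1 drops to a single bond, and C9-C6 drops to a single bond.

The one group that changes sits on C6. In the methylsulfonyl member it is a methylsulfonyl group, bonded to C6 through sulfur. In the acetyl member it is an acetyl group, bonded to C6 through its carbonyl carbon. On the left-hand side it stands on the alkene carbon C6, one of the atoms whose bonds change. On the right-hand side it stands on that same atom, now a ring carbon bonded to N4 and C9.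

Both reaction energies are defined alike: the difference between the separate, relaxed molecules of the two sides, with the left-hand side subtracted; neither the kind of energy nor the medium changes: each number is an electronic reaction energy in the gas phase; the same structures, those optimised at B3LYP-D3(BJ)/def2-SVP, are used at both levels; which member has the lower, that is the more negative, reaction energy is said only for differences above 1.0 kcal/mol.

The methylsulfonyl member's reaction energy at M06-2X/def2-TZVP amounts to -45.0 kcal/mol, the acetyl member's to -40.4 kcal/mol; the difference comes to 4.6 kcal/mol, and the lower value belongs to the methylsulfonyl member.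

At ωB97M-V/def2-TZVP the methylsulfonyl member shows a reaction energy of -47.9 kcal/mol, the acetyl member one of -43.5 kcal/mol: a difference of 4.4 kcal/mol, and the methylsulfonyl member lies lower.

Run the acetyl member's reaction forwards and the methylsulfonyl member's backwards, on paper: the energy of that exchange is the acetyl member's reaction energy less the methylsulfonyl member's.

From M06-2X/def2-TZVP to ωB97M-V/def2-TZVP, -2.9 kcal/mol is the shift of the methylsulfonyl member's reaction energy and -3.1 kcal/mol that of the acetyl member's; the difference was +4.6 kcal/mol and becomes +4.4 kcal/mol: a change of 0.2 kcal/mol.

For 288 counted pairs from 303 reactions of the class, one reaction energy shifts by 2.9 kcal/mol and a pair's difference by 0.2 kcal/mol (median sizes); in eight pairs out of ten the difference changes by 0.5 kcal/mol at most; 196 pairs can be ranked at M06-2X/def2-TZVP, and at ωB97M-V/def2-TZVP the ranking is unchanged in 187, reversed in none and lost, as too close, in 9; this pair was itself counted for the class.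

For a pair of the class that was not counted, estimate the difference at ωB97M-V/def2-TZVP by the one at M06-2X/def2-TZVP; eight times out of ten the two lie within 0.5 kcal/mol; in 187 of the 196 ranked pairs the lower member stays the same; for a single reaction energy the median shift is 2.9 kcal/mol: at least twice a difference's 0.2 kcal/mol; the 0.5 kcal/mol reflects how the differences scatter, not how accurate either level is.

Held against that rule, this pair's difference changes by 0.2 kcal/mol, within the rule's 0.5 kcal/mol; and the methylsulfonyl member keeps the lower reaction energy from M06-2X/def2-TZVP to ωB97M-V/def2-TZVP.

How often such an estimate holds was counted on some computed cases of the class; for further cases it may hold less often.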